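`COCc1cccc(-[c:5]2[n:7][s:1][c:6](=O)[o:3]2)c1`

Look first at C5 in `COCc1cccc(-[c:5]2[n:7][s:1][c:6](=O)[o:3]2)c1`. It carries a benzene ring on one side, and inside the five-membered ring it is joined to O3 and to N7. Next to O3 sits C6, which bears a carbonyl oxygen and is joined to S1, and S1 is bonded to N7 to complete the ring. What has to happen to this ring? Written out with its labels, the reaction of the methoxymethyl member is `COCc1cccc(-[c:5]2[n:7][s:1][c:6](=O)[o:3]2)c1>>COCc1cccc([C:5]#[N+:7][S-:1])c1.O=[C:6]=[O:3]`. You can read two breaking bonds off that line: C5-O3 breaks and S1-C6 breaks, in the same step. C6 leaves with O3 and the carbonyl oxygen as carbon dioxide. What stays behind on the benzene ring is the chain of C5, N7 and S1, drawn with a triple bond between C5 and N7, a formal plus on N7 and a formal minus on S1.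

These reacting atoms are the same in all four members. So what differs? One group on the benzene ring, meta to the carbon that bears C5. Besides the methoxymethyl member you have the formyl member `O=Cc1cccc(-c2nsc(=O)o2)c1`, the cyclopropyl member `O=c1oc(-c2cccc(C3CC3)c2)ns1` and the acetyl member `CC(=O)c1cccc(-c2nsc(=O)o2)c1`. You can sort them as drawn: in the formyl and acetyl members a carbonyl carbon is attached to the benzene ring, and in the methoxymethyl and cyclopropyl members a saturated carbon is. In all four, the group is bonded to none of the reacting atoms.

From the structures alone, what would you expect? The forecaster reasoned that C5 would take on partial positive character as it shed oxygen. It argued that a group pushing electron density toward the ring should ease the fragmentation, and that a group pulling density away should make it harder. The forecaster judged that cyclopropyl would be a mild donor and should give the lowest barrier. It thought that the methoxymethyl group would be close to neutral and would come next. The forecaster reasoned that both carbonyl groups would withdraw, and that formyl would be the stronger acceptor. The forecaster expected that the barriers would rise from cyclopropyl through methoxymethyl and acetyl to formyl.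

Before any energy, you need the convention: unless something else is named, an energy here is an electronic energy at ωB97M-V/def2-TZVP on geometries from B3LYP-D3(BJ)/def2-SVP in the gas phase, and a barrier is counted from the reactant at its lowest located minimum. Now to the barriers. The blind forecast that the barriers would rise in the order the cyclopropyl member, the methoxymethyl member, the acetyl member and the formyl member holds as far as the calculation tells them apart: in rising order of the barrier in electronic energy above the reactant at its lowest located minimum at ωB97M-V/def2-TZVP//B3LYP-D3(BJ)/def2-SVP in the gas phase: the cyclopropyl member, 40.7 kcal/mol, and the methoxymethyl member, 41.2 kcal/mol, about the same; the acetyl member, 42.3 kcal/mol, and the formyl member, 42.4 kcal/mol, about the same. Across the series the calculation gives a range of 1.7 kcal/mol between the lowest and the highest value of the barrier in electronic energy above the reactant at its lowest located minimum at ωB97M-V/def2-TZVP//B3LYP-D3(BJ)/def2-SVP in the gas phase in the series.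

What else changes from member to member? Start with the energy of the whole reaction. In rising order of the reaction energy in electronic energy between the separate, relaxed molecules of the two sides at ωB97M-V/def2-TZVP//B3LYP-D3(BJ)/def2-SVP in the gas phase: the cyclopropyl member, 21.8 kcal/mol, and the methoxymethyl member, 21.9 kcal/mol, and the acetyl member, 22.5 kcal/mol, and the formyl member, 22.7 kcal/mol, about the same.

Next comes the saddle point, and with it one more convention: by bond order is meant the Wiberg bond order in the IAO basis, by charge the IAO charge, at B3LYP-D3(BJ)/def2-SVP. How far have the two breaking bonds come there? The transition state is late in all four members. On average the two breaking bonds stand at 62% of their change in bond order at the transition state of the methoxymethyl member, and on average the two breaking bonds stand at 62% of their change in bond order at the transition state of the formyl member. On average the two breaking bonds stand at 61% of their change in bond order at the transition state of the cyclopropyl member, and on average the two breaking bonds stand at 62% of their change in bond order at the transition state of the acetyl member.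

Now take one bond by itself. In the optimised structures you find C5-O3 measuring 2.05 Å at the transition state of the methoxymethyl member and C5-O3 measuring 2.04 Å at the transition state of the formyl member. The other two members have C5-O3 measuring 2.06 Å at the transition state of the cyclopropyl member and C5-O3 measuring 2.05 Å at the transition state of the acetyl member.

Which of the two breaking bonds has moved on further? At the transition state of the methoxymethyl member, S1-C6 is less advanced than C5-O3, and at the transition state of the formyl member, C5-O3 is further along than S1-C6. Likewise, at the transition state of the cyclopropyl member, S1-C6 is less advanced than C5-O3, and at the transition state of the acetyl member, S1-C6 is less advanced than C5-O3.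

And how evenly do the bonds change? The calculation assigns a synchronicity of 0.79 at the transition state of the cyclopropyl member and a synchronicity of 0.80 at the transition state of the methoxymethyl member. Beside these stand a synchronicity of 0.81 at the transition state of the acetyl member and a synchronicity of 0.82 at the transition state of the formyl member.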